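Two bonds have to break in `COC[C@H]1C[C@H:1]2[CH:3]=[CH:2][C@@H:7]1[N:9]=[N:8]2>>COC[C@H]1C[CH:1]=[CH:3][CH:2]=[CH:7]1.[N:8]#[N:9]`: C1-N8 and N9-C7. I see no new bond between atoms that start apart. C1 and C7 are the bridgeheads. Three bridges of two atoms join them: N8 and N9, C3 and C2, and a methylene with the carbon that carries the methoxymethyl group. Once the nitrogen bridge is gone, a six-membered ring remains. Now the drawn bonds. C1-C3 rises to a double bond. C7-C2 rises to a double bond. C2-C3 drops to a single bond. N8-N9 rises to a triple bond, and that pair leaves as a molecule of its own.

As drawn, from left to right, this step is a retro-Diels-Alder loss of dinitrogen from the bridged adduct of an azine and an alkene or allene.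

I fix the geometry next. The saddle point and the minima on both sides were optimised at B3LYP-D3(BJ)/def2-SVP in the gas phase. Every other level here is a single point on those structures. Two things are open. What does each change of level do to the barrier? And how high is the barrier at each level?

Unless the sentence names something else, read every energy as electronic energy at B3LYP-D3(BJ)/def2-SVP in the gas phase and every barrier as measured from the reactant at its lowest located minimum.

I take the shifts one level at a time. To begin, in electronic energy in the gas phase, the change from B3LYP-D3(BJ)/def2-SVP to M06-2X/6-311+G(d,p)//B3LYP-D3(BJ)/def2-SVP raises the barrier, counted from the reactant at its lowest located minimum, by 2.6 kcal/mol. Next, in electronic energy in the gas phase, the change from B3LYP-D3(BJ)/def2-SVP to PBE0-D3(BJ)/def2-SVP//B3LYP-D3(BJ)/def2-SVP raises the barrier, counted from the reactant at its lowest located minimum, by 3.6 kcal/mol. I keep going, and in electronic energy in the gas phase, the change from B3LYP-D3(BJ)/def2-SVP to ωB97M-V/def2-TZVP//B3LYP-D3(BJ)/def2-SVP raises the barrier, counted from the reactant at its lowest located minimum, by 3.8 kcal/mol. Last on my list, in electronic energy in the gas phase, the change from B3LYP-D3(BJ)/def2-SVP to ωB97X-D/6-311+G(d,p)//B3LYP-D3(BJ)/def2-SVP raises the barrier, counted from the reactant at its lowest located minimum, by 3.9 kcal/mol.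

Those four are differences. I still need the heights themselves. They come in the same order, opening with the geometry's own level. One set of structures, the saddle point and the minima on both sides as optimised at B3LYP-D3(BJ)/def2-SVP, gives a barrier in electronic energy above the reactant at its lowest located minimum in the gas phase of 6.9 kcal/mol at B3LYP-D3(BJ)/def2-SVP, 5.9 kcal/mol at B3LYP-D3(BJ)/def2-TZVP, 9.5 kcal/mol at M06-2X/6-311+G(d,p), 10.5 kcal/mol at PBE0-D3(BJ)/def2-SVP, 10.7 kcal/mol at ωB97M-V/def2-TZVP and 10.8 kcal/mol at ωB97X-D/6-311+G(d,p).

Now the other end of the path: the separate ring product `COC[C@@H]1C=CC=CC1` and `N#N`. How does that end lie against the reactant `COC[C@H]1C[C@H]2C=C[C@@H]1N=N2` at each level? I go through the same order once more and write each entry down. My starting entry is a reaction energy of -35.1 kcal/mol between the separate, relaxed molecules of the two sides, in electronic energy at B3LYP-D3(BJ)/def2-SVP in the gas phase. Second comes a reaction energy of -40.6 kcal/mol between the separate, relaxed molecules of the two sides, in electronic energy at B3LYP-D3(BJ)/def2-TZVP//B3LYP-D3(BJ)/def2-SVP in the gas phase. Third stands a reaction energy of -38.2 kcal/mol between the separate, relaxed molecules of the two sides, in electronic energy at M06-2X/6-311+G(d,p)//B3LYP-D3(BJ)/def2-SVP in the gas phase. Then I note a reaction energy of -26.9 kcal/mol between the separate, relaxed molecules of the two sides, in electronic energy at PBE0-D3(BJ)/def2-SVP//B3LYP-D3(BJ)/def2-SVP in the gas phase. Fifth is a reaction energy of -38.1 kcal/mol between the separate, relaxed molecules of the two sides, in electronic energy at ωB97M-V/def2-TZVP//B3LYP-D3(BJ)/def2-SVP in the gas phase. The list closes with a reaction energy of -36.8 kcal/mol between the separate, relaxed molecules of the two sides, in electronic energy at ωB97X-D/6-311+G(d,p)//B3LYP-D3(BJ)/def2-SVP in the gas phase.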